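Before trusting any number, look at what stands on the reacting atoms in `CC(=O)/[CH:1]=[CH:9]/[CH:8]=[CH2:3].C1CC([CH:6]=[O:4])C1>>CC(=O)[C@H:1]1[CH:9]=[CH:8][CH2:3][O:4][C@@H:6]1C1CCC1`: an acetyl group on C1, a methylene end at C3, and a cyclobutyl group on the aldehyde carbon C6, which is double-bonded to O4. The step drawn here, read from left to right, is a hetero-Diels-Alder reaction of a diene with a heterodienophile. C1-C6 and C3-O4 are the two new bonds, and the ring of the product holds six atoms. C9-C8 rises to a double bond, while C1-C9, C8-C3 and C6-O4 each drop to a single bond.

How high should the climb be? The forecaster reasoned that the acetyl group on C1 lowered the electron density of the diene, and that the carbonyl partner needed an electron-rich diene. Such a mismatch should put the barrier above that of a simple diene with a simple aldehyde. The cyclobutyl group at C6 was thought to stand in the way of C1, and that should push the barrier up further. For the reaction energy, the forecaster reasoned that two pi bonds, one of them a strong carbonyl pi bond, would be traded for two sigma bonds. That exchange should run downhill, though less so than in an all-carbon cycloaddition. It reasoned that the acetyl group would lose its conjugation with the diene, and it judged that the neighbouring acetyl and cyclobutyl groups would each cost some energy.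

What has to be known before a number means anything is how it is counted: the level is ωB97M-V/def2-TZVP//B3LYP-D3(BJ)/def2-SVP in the gas phase, the energies are given in electronic energy and a barrier is counted from the separated molecules, unless something else is named. The calculation finds a 24.8 kcal/mol barrier at ωB97M-V/def2-TZVP//B3LYP-D3(BJ)/def2-SVP in the gas phase, in electronic energy, above the separated molecules. The blind forecast of 31.0 kcal/mol for the barrier in electronic energy above the separated molecules at ωB97M-V/def2-TZVP//B3LYP-D3(BJ)/def2-SVP in the gas phase proved 6.2 kcal/mol too high.

Is that bare figure the whole answer? Zero-point energy brings a 27.2 kcal/mol barrier at ωB97M-V/def2-TZVP//B3LYP-D3(BJ)/def2-SVP in the gas phase, in electronic energy with zero-point energy, above the separated molecules. Enthalpy brings a 26.1 kcal/mol barrier at ωB97M-V/def2-TZVP//B3LYP-D3(BJ)/def2-SVP in the gas phase, in enthalpy, above the separated molecules. The free energy of activation is the difference in free energy between the transition state and its starting point, with enthalpy minus temperature times entropy on each side. The saddle point then stands at a 41.5 kcal/mol barrier at ωB97M-V/def2-TZVP//B3LYP-D3(BJ)/def2-SVP in the gas phase, in free energy (harmonic, 1 atm), above the separated molecules. What of the low modes? Their treatment after Grimme gives a 41.8 kcal/mol barrier at ωB97M-V/def2-TZVP//B3LYP-D3(BJ)/def2-SVP in the gas phase, in free energy (low modes after Grimme, 1 atm), above the separated molecules. A different standard state gives a 39.6 kcal/mol barrier at ωB97M-V/def2-TZVP//B3LYP-D3(BJ)/def2-SVP in the gas phase, in free energy (harmonic, 1 M), above the separated molecules, and with the low modes after Grimme a 39.9 kcal/mol barrier at ωB97M-V/def2-TZVP//B3LYP-D3(BJ)/def2-SVP in the gas phase, in free energy (low modes after Grimme, 1 M), above the separated molecules.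

And where does the count start? The two partners also form a complex, which offers a second zero. From there the saddle point stands at a 28.0 kcal/mol barrier at ωB97M-V/def2-TZVP//B3LYP-D3(BJ)/def2-SVP in the gas phase, in electronic energy, above the complex of the two partners. The same zero in free energy gives a 33.7 kcal/mol barrier at ωB97M-V/def2-TZVP//B3LYP-D3(BJ)/def2-SVP in the gas phase, in free energy (harmonic, 1 atm), above the complex of the two partners. How far apart do the two zeros lie? Counted from the complex of the two partners the barrier in electronic energy at B3LYP-D3(BJ)/def2-SVP in the gas phase is 5.9 kcal/mol higher than counted from the separated molecules. One caution: in a basis of this size each partner borrows the other's basis functions once the two are close, which lowers the complex and the transition state by a few kcal/mol against the separated molecules (basis-set superposition).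

Where does the step lead?

The step has a -24.3 kcal/mol reaction energy at ωB97M-V/def2-TZVP//B3LYP-D3(BJ)/def2-SVP in the gas phase, in electronic energy, between the separate, relaxed molecules of the two sides. The blind forecast of -16.0 kcal/mol for the reaction energy in electronic energy between the separate, relaxed molecules of the two sides at ωB97M-V/def2-TZVP//B3LYP-D3(BJ)/def2-SVP in the gas phase proved 8.3 kcal/mol too high. The path has a -14.5 kcal/mol reaction energy at ωB97M-V/def2-TZVP//B3LYP-D3(BJ)/def2-SVP in the gas phase, in electronic energy, between the minima at the two ends of the path. It also shows a -9.6 kcal/mol reaction energy at B3LYP-D3(BJ)/def2-SVP in the gas phase, in electronic energy, between the minima at the two ends of the path.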